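`C/[C:5](=[CH:9]/[C:2](c1ccco1)=[O:7])[O:4][CH:1]=O>>C[C:5](/[CH:9]=[C:2](/c1ccco1)[O:7][CH:1]=O)=[O:4]`

`C/[C:5](=[CH:9]/[C:2](C1CCCC1)=[O:7])[O:4][CH:1]=O>>C[C:5](/[CH:9]=[C:2](/C1CCCC1)[O:7][CH:1]=O)=[O:4]`

As drawn, from left to right, either reaction is a 1,5-shift of an acyl group between the two oxygens of an enol ester of a 1,3-dicarbonyl compound.

The working part of the molecule is the same in the 2-furyl member and the cyclopentyl member. Each starts from a chain of three carbons: C5, C9 and C2. C5 carries a methyl group and O4, and O4 carries the formyl carbon C1. C5 is double-bonded to C9, which has one hydrogen. C2 is a ketone carbon with O7 as its oxygen. In both reactions the formyl group passes from one oxygen to the other. The O7-C1 bond forms. The O4-C1 bond breaks. As drawn, C5-O4 rises to a double bond and C2-C9 rises to a double bond, while O7-C2 drops to a single bond and C9-C5 drops to a single bond.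

The one group that is changed sits on C2. In the 2-furyl member it is a furan ring of five atoms, one of them oxygen, joined through the carbon beside that oxygen. In the cyclopentyl member it is a saturated ring of five carbons. C2 is bonded directly to O7, so the group stands one atom away from the new O7-C1 bond. Each product is an enol ester with the formyl group on O7, the changed group still on C2, and C5 now a ketone carbon with O4 as its oxygen.

The zero of both barriers is the reactant at its lowest located minimum; every barrier below is an electronic energy in the gas phase; two barriers that lie 1.0 kcal/mol or less apart count as too close to call; no structure is optimised anew for either level: the geometries are those of B3LYP-D3(BJ)/def2-SVP.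

The 2-furyl member's barrier stands at 10.8 kcal/mol and the cyclopentyl member's at 12.1 kcal/mol at B3LYP-D3(BJ)/def2-SVP; the gap is 1.3 kcal/mol, and the lower barrier is the 2-furyl member's.

For the 2-furyl member the barrier at ωB97M-V/def2-TZVP is 12.1 kcal/mol, for the cyclopentyl member it is 12.8 kcal/mol: the two lie 0.7 kcal/mol apart, too close to call.

The barriers move by +1.3 kcal/mol for the 2-furyl member and by +0.7 kcal/mol for the cyclopentyl member between B3LYP-D3(BJ)/def2-SVP and ωB97M-V/def2-TZVP; with its sign, as the cyclopentyl member's barrier less the 2-furyl member's, the gap reads +1.3 kcal/mol and then +0.7 kcal/mol: a move of 0.6 kcal/mol.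

For the 311 pairs counted in this class, which 235 reactions make up, a barrier's move has a median size of 1.9 kcal/mol, a gap's move one of 0.4 kcal/mol, and eight of ten gaps move by no more than 0.8 kcal/mol; among the 175 pairs with a called gap at B3LYP-D3(BJ)/def2-SVP the order is the same at ωB97M-V/def2-TZVP for 146, the other way round for none and too close to call for 29; this pair is one of those counted.

Turning to a further pair of the class, take the gap at B3LYP-D3(BJ)/def2-SVP as the estimate of the gap at ωB97M-V/def2-TZVP, usually to within 0.8 kcal/mol; a single barrier is another matter: its median move, 1.9 kcal/mol, is at least twice the gap's, 0.4 kcal/mol; none of these numbers says how accurate either level is.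

For this pair the gap's move is 0.6 kcal/mol: within the 0.8 kcal/mol that covers eight cases of ten; the 2-furyl member has the lower barrier at B3LYP-D3(BJ)/def2-SVP; at ωB97M-V/def2-TZVP the two are too close to call.

How often such an estimate holds was counted on some computed cases of the class; for further cases it may hold less often.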